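`Cl/[CH:6]=[CH:7]\[CH:9]=[CH2:2].COC(=O)[CH:3]=[CH2:8]`

The ring of atoms in which the bonds change has six members: C2, C9, C7 and C6 from the diene, C3 and C8 from the alkene. The diene is `Cl/[CH:6]=[CH:7]\[CH:9]=[CH2:2]`, an open chain of four carbons with a chlorine on C6 at one end and a plain methylene, C2, at the other, while C7 and C9 are its two inner carbons. The chlorine on C6 is drawn cis to C9 across its double bond. The alkene is methyl acrylate, `COC(=O)[CH:3]=[CH2:8]`, where C8 is a methylene end and C3 carries the ester group. The transition state for this path is endo, with the methoxycarbonyl group as reference, and s-cis at the carbonyl on C3. Two new carbon-carbon bonds form, C2-C3 and C6-C8, and close the ring. C2-C9, C7-C6 and C3-C8 each drop to a single bond, and C9-C7 rises to a double bond. The product `COC(=O)[C@@H:3]1[CH2:2][CH:9]=[CH:7][C@@H:6](Cl)[CH2:8]1` has a new ring of six carbons. On that ring C6 bears the chlorine, C3 bears the ester group, and C2 and C8 are methylene groups, with C8 between C6 and C3.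

The numbers of 31 reactions of our own computing, each, as drawn, a Diels-Alder reaction, stand together on a card (a summary in numbers, counted over reactions of one class) of this reaction's class; they all pair a 1-substituted open-chain diene with a monosubstituted alkene; for each the path counted is the one that puts the dienophile's carbonyl, cyano or nitro group on its double bond endo (under the diene, towards its two inner carbons) and places the carbon that bears it 1,3 to the diene's substituted carbon on the new ring. At ωB97M-V/def2-TZVP//B3LYP-D3(BJ)/def2-SVP in the gas phase, all energies are electronic; a barrier counts from the separated molecules. The card's median barrier is 18.5 kcal/mol, and eight of ten of its barriers lie between 14.6 kcal/mol and 22.4 kcal/mol. The card checks itself: one member is left out and estimated by the median of the rest, and so each in turn; the mean miss is 3.6 kcal/mol, and for 10% of the members the estimate comes within two kcal/mol. The estimate for this reaction is 17.6 kcal/mol: the median of the members beside it. Computed for this reaction itself, the barrier is 22.4 kcal/mol. This barrier lies at the upper edge of the span in which eight of ten of the card's barriers lie, within 0.1 kcal/mol of that end. The estimate stands 4.8 kcal/mol too low, which is larger than the 3.6 kcal/mol that the card errs by on the mean. Of the two forming bonds the card counts, in each reaction, the shorter and the longer; at the saddle point, for the shorter forming bond (C6-C8 here) the card's middle eight tenths run from 2.06 Å to 2.15 Å, the card's estimate is 2.11 Å, the calculated length 2.13 Å; for the longer forming bond (C2-C3 here) the card's middle eight tenths run from 2.33 Å to 2.52 Å, the card's estimate is 2.42 Å, the calculated length 2.42 Å.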